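The forecaster thought at once of a very reactive dipole meeting an alkene. I will follow that thought, then check it item by item.

What do the drawn structures say? Partner A is `[CH2:4]=[O+:6][O-:3]`, which bears O3, C4 and O6, and partner B is `[CH2:7]=[C:5](Cl)C=O`, which bears C5 and C7. The whole step is `[CH2:4]=[O+:6][O-:3].O=C[C:5](Cl)=[CH2:7]>>O=C[C@:5]1(Cl)[CH2:4][O:6][O:3][CH2:7]1`. Two new bonds are needed. C4-C5 forms. O3-C7 forms. The result is `O=C[C:5]1(Cl)[CH2:4][O:6][O:3][CH2:7]1`, a five-membered ring that holds two neighbouring oxygen atoms. C5 carries both the chlorine and the aldehyde group. C7 is a plain methylene end.

Now the forecast. The forecaster reasoned that the dipole has a small gap between its frontier orbitals, so its additions to alkenes should be fast and should release much energy. It reasoned that the aldehyde group and the chlorine pull electron density out of the alkene, so that the unsubstituted end would be the site most ready to take a nucleophile. The forecaster pictured the terminal oxygen of the dipole as its nucleophilic end. The oxygen-carbon contact was therefore expected to be the shorter of the two at the saddle point, and the carbon-carbon contact was expected to be clearly the longer one. The forecaster argued that a reaction releasing so much energy, with so reactive a dipole, should have an early transition state with both forming bonds still long. The barrier was expected to be positive above the separated molecules.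

Good. That is the forecast. Now I go through the calculation, geometry first.

I start with the carbon-carbon contact. The optimised saddle point, of endo shape and with the aldehyde carbonyl group s-cis to the reacting double bond beside it, has C4-C5 at 2.65 Å at the transition state. For this distance, the forecast of 2.35 Å for C4-C5 is 0.30 Å shorter than the calculated value. For scale I note the other end of the path, where the ring has C4-C5 at 1.55 Å at the product end of the path.

Next the oxygen-carbon contact. The same structure shows O3-C7 at 2.25 Å at the transition state. The forecast of 2.08 Å for O3-C7 is 0.17 Å shorter than the calculated value. In the closed ring I find O3-C7 at 1.42 Å at the product end of the path.

What moves at the saddle point? The vibrational analysis yields a single imaginary frequency of 138i cm-1. I split that motion between the two contacts: of the stretching of the two forming bonds in the imaginary mode, C4-C5 makes up 46%, and of the stretching of the two forming bonds in the imaginary mode, O3-C7 makes up 54%.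

How far has the bonding come? I need a convention here: by bond order is meant the Wiberg bond order in the IAO basis, by charge the IAO charge, at B3LYP-D3(BJ)/def2-SVP. With that fixed, the bond order of C4-C5 at the transition state, 0.12, is smaller than that of O3-C7, 0.22. I turn these into progress along each bond's own change. C4-C5 stands at 7% of its change in bond order at the transition state. O3-C7 stands at 11% of its change in bond order. The calculation's own reading of the pair is that at the transition state, O3-C7 and C4-C5 are about equally far along. I also note that on average the two forming bonds stand at 9% of their change in bond order at the transition state. On where the saddle point lies along the path, the blind forecast that the transition state would be early holds: this is an early transition state.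

Does charge flow between the partners? I check the fragments: partner A has given up 0.05 e of charge at the transition state. The orbital side goes with it: the gap from the HOMO of partner B to the LUMO of partner A at B3LYP-D3(BJ)/def2-SVP, 5.1 eV, is larger than the gap from the HOMO of partner A to the LUMO of partner B at B3LYP-D3(BJ)/def2-SVP, 4.4 eV.

Now the energies. I fix the convention: what follows is electronic energy at ωB97X-D/def2-TZVP on geometries from B3LYP-D3(BJ)/def2-SVP in the gas phase wherever nothing else is named, with each barrier counted from the separated molecules. I look at the thermodynamics of ring closure, and the calculation returns a -63.0 kcal/mol reaction energy in electronic energy between the separate, relaxed molecules of the two sides at ωB97X-D/def2-TZVP//B3LYP-D3(BJ)/def2-SVP in the gas phase.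

What does it cost to bend each partner into its shape at the saddle point? The electronic distortion energy of partner A at B3LYP-D3(BJ)/def2-SVP in the gas phase, 1.4 kcal/mol, and that of partner B, 1.4 kcal/mol, are about the same. Against these costs stands an electronic interaction energy of -11.8 kcal/mol between the two distorted partners at the transition state at B3LYP-D3(BJ)/def2-SVP in the gas phase.

How does a surrounding medium act on the barrier? In one model, going from the gas phase to the SMD (solvation model based on density) continuum model of acetonitrile at B3LYP-D3(BJ)/def2-SVP, in electronic energy, raises the barrier, counted from the separated molecules, by 1.4 kcal/mol. In another, going from the gas phase to the SMD (solvation model based on density) continuum model of toluene at B3LYP-D3(BJ)/def2-SVP, in electronic energy, moves the barrier, counted from the separated molecules, by 0.5 kcal/mol, which counts as about the same.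

The barrier itself remains. I commit to the reference level, where the saddle point comes with a barrier in electronic energy above the separated molecules at ωB97X-D/def2-TZVP//B3LYP-D3(BJ)/def2-SVP in the gas phase that comes to -3.3 kcal/mol. On that height, the blind forecast of 7.0 kcal/mol for the barrier in electronic energy above the separated molecules at ωB97X-D/def2-TZVP//B3LYP-D3(BJ)/def2-SVP in the gas phase lies 10.3 kcal/mol over the calculated value.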